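The reactant `C/[C:4](C[O:5][CH:7]=O)=[N:9]/N` can be read from left to right. C4 is the carbon of a carbon-nitrogen double bond; it bears a methyl group and a methylene group, and its partner N9 carries a terminal amino group. The methylene group is linked to the oxygen O5, and O5 in turn holds the formyl carbon C7, which has one hydrogen and a carbonyl oxygen. In the product `C[C@@:4]1([N:9](N)[CH:7]=O)C[O:5]1` the formyl group sits on N9, and O5 is part of a three-membered ring with C4 and the methylene carbon. The labelled reaction is `C/[C:4](C[O:5][CH:7]=O)=[N:9]/N>>C[C@@:4]1([N:9](N)[CH:7]=O)C[O:5]1`. Two bonds form, C7-N9 and C4-O5, and one breaks, C7-O5. The bond C4-N9 drops to a single bond. The reacting atoms C4, O5, C7 and N9 make up a ring of four atoms at the transition state.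

What would one expect from these structures alone? The forecaster reasoned that N9 should be a weak nucleophile and C7 only a mildly activated partner for it. It reasoned further that closing a small ring in the gas phase should be costly, so the barrier was expected to be very high. On sequence, the forecaster argued that C7-N9 should change before C4-O5, since the attack of N9 on C7 was thought to weaken the ester bond and to make C4 ready to accept O5. The forecaster pictured a late transition state, with a geometry that should lie close to that of the product. Because the shift of the formyl group and the ring closure should be separated in time, the forecaster concluded that the path would run in two stages through its one transition state.

Two conventions are needed for the calculated path. For the energies, the level is B3LYP-D3(BJ)/def2-SVP in the gas phase and the energies are given in electronic energy, unless something else is named; a barrier is counted from the minimum at the reactant end of the path. For the bonds, bond orders are Wiberg bond orders in the IAO basis and charges are IAO charges.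

The point to look at on the way from the reactant end is the top of the profile, where all three changing bonds of the four-atom ring can be inspected side by side: at 44% of the stretch of the path in which the bonds change the electronic energy at B3LYP-D3(BJ)/def2-SVP in the gas phase is 75.4 kcal/mol above the minimum at the reactant end of the path, with C7-N9 at 1.79 Å (bond order 0.53), C4-O5 at 1.92 Å (0.34), C7-O5 at 1.76 Å (0.51). The location on the path is a separate question, and the transition state comes at 44% of the stretch of the path in which the bonds change. Between the two bonds to O5 a statement is possible: at the transition state, C4-O5 is less advanced than C7-O5. As to position, the blind forecast that the transition state would be late does not hold: judged by how far the bond changes have come, the transition state is central.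

The height of this point defines the climb. The optimised path has a barrier in electronic energy above the minimum at the reactant end of the path at B3LYP-D3(BJ)/def2-SVP in the gas phase that comes to 75.4 kcal/mol. A single-point refinement on the same geometries yields a barrier in electronic energy above the minimum at the reactant end of the path at ωB97M-V/def2-TZVP//B3LYP-D3(BJ)/def2-SVP in the gas phase that comes to 71.0 kcal/mol. Set against that, the blind forecast of 50.0 kcal/mol for the barrier in electronic energy above the minimum at the reactant end of the path at B3LYP-D3(BJ)/def2-SVP in the gas phase lies 25.4 kcal/mol under the calculated value.

Next comes the timing of the individual bonds. For the breaking bond, C7-O5 reaches half of its change at 40% of the stretch of the path in which the bonds change. For the two forming bonds, C7-N9 reaches half of its change at 47% of that stretch, and C4-O5 reaches half of its change at 50% of that stretch. On the sequence of these two, the blind forecast that C7-N9 would change before C4-O5 along the path stays open: the calculation does not settle it. The forecast that the path would run in two stages does not hold: along the path the bonds change in one stage.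

What remains is the product end, where the formyl group is attached to N9 and the three-membered ring is in place: at 100% of the stretch of the path in which the bonds change the electronic energy at B3LYP-D3(BJ)/def2-SVP in the gas phase is 31.3 kcal/mol above the minimum at the reactant end of the path, with C7-N9 at 1.41 Å (bond order 1.08), C4-O5 at 1.44 Å (0.90), C7-O5 at 2.46 Å (0.02).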